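`C[Si](C)(C)[C:1]1=[CH:4][CH2:5][C:7](=O)[O:6][C@@H:3]1C`

Notes for later, straight from the drawing. A trimethylsilyl group sits on C1, and C3, right next to it, carries a methyl group and one hydrogen. C4 has one hydrogen, C5 is a methylene carbon, and C7 is a carbonyl carbon whose second oxygen, O6, links it onward to C3.

The reactant is `C[C@H:3]1[O:6][C:7](=O)[CH2:5][CH:4]=[C:1]1[Si](C)(C)C`. It is a cyclic ester: a six-membered ring with one oxygen in it and one carbon-carbon double bond.

Walking round the ring: C1 is double-bonded to C4, C4 joins C5, C5 joins C7, C7 joins O6, O6 joins C3, and C3 closes back onto C1. C3 is the one stereocentre of the reactant as drawn.

Now what happens at those atoms. C5-C7 breaks and C3-O6 breaks, so the ring opens in two places and C7 leaves with both of its oxygens as `O=[C:7]=[O:6]`. In that departing unit, O6-C7 rises to a double bond. In the carbon chain left behind, running C5, C4, C1, C3, the bonds change as well: C5-C4 rises to a double bond, C1-C3 rises to a double bond, and C4-C1 drops to a single bond.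

The organic product is the diene `[CH2:5]=[CH:4]/[C:1](=[CH:3]\C)[Si](C)(C)C`. Every substituent stays on its own carbon. The trimethylsilyl group is still on C1, now an inner carbon of the diene. The methyl group and the hydrogen are still on C3, now one end of the diene and a double-bond carbon, so its stereocentre is gone. C4 is the other inner carbon, with its one hydrogen, and C5 is the bare methylene end. No hydrogen moves, and no bond to silicon changes.

This reaction's class has a card, which rests on 53 reactions of our own computing; each is, as drawn, a retro-hetero-Diels-Alder loss of carbon dioxide from a 3,6-dihydro-2-pyranone to a diene, and has a path that joins its two ends; all of them are computed here along the path that forms the new stereogenic double bond in the (E) form, and start from a 3,6-dihydro-2-pyranone with groups at position 6 and on the double bond. At ωB97M-V/def2-TZVP//B3LYP-D3(BJ)/def2-SVP in the gas phase, all energies are electronic; a barrier counts from the minimum at the reactant end of the path. Eight of ten barriers of the card lie between 36.3 kcal/mol and 50.2 kcal/mol; the median is 40.6 kcal/mol. As an estimate for a member left out, the median of the others has a mean absolute error of 4.9 kcal/mol; for 21% of the members it lies within two kcal/mol. For this reaction the estimate, the median of the other members, is 40.5 kcal/mol. The calculation gives a barrier of 49.0 kcal/mol. This barrier lies inside the span in which eight of ten of the card's barriers lie. The estimate is 8.5 kcal/mol too low; this miss is larger than the card's mean error, 4.9 kcal/mol. At the saddle point, C5-C7 measures 1.69 Å to 1.81 Å in eight of ten of the card's reactions, 1.74 Å by the card's estimate and 1.80 Å in the calculation; C3-O6 measures 2.20 Å to 2.26 Å in eight of ten of the card's reactions, 2.23 Å by the card's estimate and 2.26 Å in the calculation. The saddle point is central, judged by how far the bond changes have come.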